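`Br[c:5]1[cH:4][cH:6]o[cH:2]1.C[C:8](c1ncco1)=[S:7]`

Two bonds have to be made, C2-C8 and C6-S7, and you can read both off the reaction as drawn: `Br[c:5]1[cH:4][cH:6]o[cH:2]1.C[C:8](c1ncco1)=[S:7]>>C[C@@:8]1(c2ncco2)[C@@H:2]2O[C@@H:6]([CH:4]=[C:5]2Br)[S:7]1`. As drawn, from left to right, this step is a hetero-Diels-Alder reaction of a diene with a thiocarbonyl compound. What is the diene? It is a furan ring: C2 and C6 are the two carbons joined to the ring oxygen, each bearing one hydrogen, while C5 bears a bromine and C4 a hydrogen. And the thiocarbonyl compound? It is a thioketone: C8 is double-bonded to S7 and bears a methyl group and an oxazole ring, joined through the carbon that stands between the oxazole's nitrogen and oxygen. What becomes of the drawn double bonds? C8-S7 drops to a single bond, C2-C5 and C4-C6 drop to single bonds, and C5-C4 rises to a double bond. The product has a new six-membered ring of C2, C5, C4, C6, S7 and C8, with the furan oxygen as a bridge from C2 to C6. C8 now carries S7, C2, the methyl group and the oxazole ring. The geometries come from B3LYP-D3(BJ)/def2-SVP; the barriers, electronic energies in the gas phase, count from the separated molecules. The path computed for this step runs through the exo saddle point, though the endo one is lower in energy. The barrier of this step: 11.0 kcal/mol at M06-2X/def2-TZVP; 10.3 kcal/mol at ωB97M-V/def2-TZVP; the move, -0.7 kcal/mol. In its class 148 steps are computed alike, median move +0.6 kcal/mol; the middle eight tenths reach from -0.5 kcal/mol to +1.2 kcal/mol: this step lies under the lower end of that span. Here the allowance outweighs the class's median move, +0.6 kcal/mol; the barrier at ωB97M-V/def2-TZVP of a next step computed alike is estimated by its barrier at M06-2X/def2-TZVP with the class's median added, give or take 1.1 kcal/mol: eight of ten or more of the steps counted came within the allowance. The bare distance between this step's two barriers is 0.7 kcal/mol; with the median added the sum reads 11.6 kcal/mol and misses by 1.3 kcal/mol: outside the allowance; for this one step adding the median widens the miss. This step is not among the 148 steps counted.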